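What do people mean by "the barrier" of this step, when one saddle point can be quoted as several different numbers?

Let us start with what sits on the reacting atoms in `[CH:1]#[N+:6][S-:8].C[C:4](C)=[CH:7]c1ccco1>>C[C:4]1(C)[CH:1]=[N:6][S:8][C@H:7]1c1ccco1`. C4 carries two methyl groups. C7 carries one hydrogen and the furan ring, and a double bond joins C4 to C7. In the other molecule, C1 carries one hydrogen and is triply bound to N6, which bears the positive charge, while S8 bears the negative charge. Two bonds form, C1-C4 and S8-C7, while C1-N6 drops to a double bond and C4-C7 drops to a single bond. The product holds a five-membered ring.

The step drawn here, read from left to right, is a 1,3-dipolar cycloaddition of a nitrile sulfide to an alkene.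

The forecaster reasoned that the two methyl groups on C4 would stand in the way of C1. It expected the conjugation of the furan ring with the alkene to stabilise the reactant, and both effects should raise the barrier above that of a bare alkene. The forecaster judged the nitrile sulfide a reactive and weakly bound dipole that should keep the barrier in check even so. For the overall energy, the forecaster reasoned that trading two pi bonds for two sigma bonds should release energy, and that a high-energy dipole should release still more. It expected the lost conjugation between furan and alkene to trim that release, and the gem-dimethyl and furyl groups on adjacent ring carbons should trim it as well.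

Now for a convention: unless something else is named, an energy here is an electronic energy at ωB97M-V/def2-TZVP on geometries from B3LYP-D3(BJ)/def2-SVP in the gas phase, and a barrier is counted from the separated molecules. The calculation gives a 12.3 kcal/mol barrier in electronic energy above the separated molecules at ωB97M-V/def2-TZVP//B3LYP-D3(BJ)/def2-SVP in the gas phase. The blind forecast of 15.0 kcal/mol for the barrier in electronic energy above the separated molecules at ωB97M-V/def2-TZVP//B3LYP-D3(BJ)/def2-SVP in the gas phase came out 2.7 kcal/mol too high.

Keep that saddle point and change the kind of energy. Next on the ladder stands a 13.4 kcal/mol barrier in electronic energy with zero-point energy above the separated molecules at ωB97M-V/def2-TZVP//B3LYP-D3(BJ)/def2-SVP in the gas phase. The enthalpy of activation is the enthalpy difference between the saddle point and the starting molecules, with zero-point and thermal energy included. Here that kind of energy brings a 12.7 kcal/mol barrier in enthalpy above the separated molecules at ωB97M-V/def2-TZVP//B3LYP-D3(BJ)/def2-SVP in the gas phase. Free energy then brings a 24.3 kcal/mol barrier in free energy (harmonic, 1 atm) above the separated molecules at ωB97M-V/def2-TZVP//B3LYP-D3(BJ)/def2-SVP in the gas phase. The treatment of the low modes yields a 25.1 kcal/mol barrier in free energy (low modes after Grimme, 1 atm) above the separated molecules at ωB97M-V/def2-TZVP//B3LYP-D3(BJ)/def2-SVP in the gas phase. The standard state comes next, with a 22.4 kcal/mol barrier in free energy (harmonic, 1 M) above the separated molecules at ωB97M-V/def2-TZVP//B3LYP-D3(BJ)/def2-SVP in the gas phase. Both choices at once yield a 23.2 kcal/mol barrier in free energy (low modes after Grimme, 1 M) above the separated molecules at ωB97M-V/def2-TZVP//B3LYP-D3(BJ)/def2-SVP in the gas phase.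

Now keep the geometries and vary the level. On the geometries optimised at B3LYP-D3(BJ)/def2-SVP, the saddle point's and those of the minima on both sides, the barrier in electronic energy above the separated molecules in the gas phase comes to 5.9 kcal/mol at B3LYP-D3(BJ)/def2-SVP, 5.2 kcal/mol at B3LYP-D3(BJ)/6-31G(d), 10.5 kcal/mol at M06-2X/6-31G(d), 12.7 kcal/mol at M06-2X/def2-TZVP and 12.3 kcal/mol at ωB97M-V/def2-TZVP. Taken one at a time, going from B3LYP-D3(BJ)/def2-SVP to B3LYP-D3(BJ)/6-31G(d)//B3LYP-D3(BJ)/def2-SVP, in electronic energy in the gas phase, moves the barrier, counted from the separated molecules, by 0.7 kcal/mol, which counts as about the same. Next, going from B3LYP-D3(BJ)/def2-SVP to M06-2X/6-31G(d)//B3LYP-D3(BJ)/def2-SVP, in electronic energy in the gas phase, raises the barrier, counted from the separated molecules, by 4.6 kcal/mol. Then, going from B3LYP-D3(BJ)/def2-SVP to M06-2X/def2-TZVP//B3LYP-D3(BJ)/def2-SVP, in electronic energy in the gas phase, raises the barrier, counted from the separated molecules, by 6.8 kcal/mol.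

Solvent comes last. Going from the gas phase to the SMD (solvation model based on density) continuum model of toluene at B3LYP-D3(BJ)/def2-SVP, in electronic energy, raises the barrier, counted from the separated molecules, by 1.6 kcal/mol. Two treatments of acetonitrile stand side by side: going from the gas phase to a conductor-like polarizable continuum model of acetonitrile at B3LYP-D3(BJ)/def2-SVP, in electronic energy, raises the barrier, counted from the separated molecules, by 1.9 kcal/mol; going from the gas phase to the SMD (solvation model based on density) continuum model of acetonitrile at B3LYP-D3(BJ)/def2-SVP, in electronic energy, raises the barrier, counted from the separated molecules, by 2.1 kcal/mol.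

Where does the step lead? The path ends with a reaction energy of -44.3 kcal/mol in electronic energy between the minima at the two ends of the path at ωB97M-V/def2-TZVP//B3LYP-D3(BJ)/def2-SVP in the gas phase. Beside it stands a reaction energy of -33.5 kcal/mol in electronic energy between the minima at the two ends of the path at B3LYP-D3(BJ)/def2-SVP in the gas phase. Last comes a reaction energy of -50.1 kcal/mol in electronic energy between the separate, relaxed molecules of the two sides at ωB97M-V/def2-TZVP//B3LYP-D3(BJ)/def2-SVP in the gas phase. The blind forecast of -46.0 kcal/mol for the reaction energy in electronic energy between the separate, relaxed molecules of the two sides at ωB97M-V/def2-TZVP//B3LYP-D3(BJ)/def2-SVP in the gas phase came out 4.1 kcal/mol too high.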